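Notes to self on the fragmentation `O[CH:7]([CH:5]=[O:3])[CH:8]1[CH2:9][CH:2]1[NH2:4]>>O/[CH:7]=[CH:5]/[OH:3].[H]/[N:4]=[CH:2]/[CH:8]=[CH2:9]`. Start with the ring of atoms in which the bonds change: at the saddle point the reacting atoms form a ring of eight, running H4, O3, C5, C7, C8, C9, C2, N4 and back to H4.

Reading the reactant `O[CH:7]([CH:5]=[O:3])[CH:8]1[CH2:9][CH:2]1[NH2:4]` as drawn: N4 carries H4 and sits on C2 of the cyclopropane. C2, C8 and C9 make up that three-membered ring. C8 holds the side chain through C7, C7 bears a hydroxyl group, and C5 is the aldehyde carbon with O3 on it.

Now walk round the ring. H4-N4 breaks and O3-H4 forms, which moves the hydrogen from the amine to the aldehyde oxygen. C5-O3 drops to a single bond. C7-C5 rises to a double bond. C7-C8 breaks, and that cuts the side chain off the cyclopropane. C8-C9 rises to a double bond. C2-C9 breaks, opening the small ring. C2-N4 rises to a double bond. One bond forms and three break. Two molecules come out: the enediol `O/C=C/O` and the unsaturated imine `[H]/N=C/C=C`.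

The saddle point and the minima on both sides were optimised at B3LYP-D3(BJ)/def2-SVP; the other levels are single points on those structures. Convention for everything below: the level is B3LYP-D3(BJ)/def2-SVP in the gas phase and the energies are given in electronic energy, unless something else is named; a barrier is counted from the minimum at the reactant end of the path.

Questions I want answered. What does the dispersion term do to the barrier? What does going to the other level do to it? How high is the barrier at each level, and what is the reaction energy at each?

Shifts before barriers. For the dispersion term, at B3LYP-D3(BJ)/def2-SVP, in electronic energy, the D3(BJ) dispersion term moves the barrier, counted from the minimum at the reactant end of the path, by 0.8 kcal/mol, which counts as about the same. For the change of level, set against B3LYP-D3(BJ)/def2-SVP, M06-2X/def2-TZVP//B3LYP-D3(BJ)/def2-SVP raises the barrier, counted from the minimum at the reactant end of the path, by 10.0 kcal/mol, both in electronic energy in the gas phase.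

The barriers themselves: keeping the structures of the saddle point and of the minima on both sides as B3LYP-D3(BJ)/def2-SVP gave them, the barrier in electronic energy above the minimum at the reactant end of the path in the gas phase is 58.2 kcal/mol at B3LYP-D3(BJ)/def2-SVP, 59.1 kcal/mol at B3LYP/def2-SVP and 68.2 kcal/mol at M06-2X/def2-TZVP.

Reaction energies, same order of levels. The geometry's own level has a reaction energy of 13.9 kcal/mol in electronic energy between the minima at the two ends of the path at B3LYP-D3(BJ)/def2-SVP in the gas phase. With the dispersion term left out, the calculation gives a reaction energy of 10.8 kcal/mol in electronic energy between the minima at the two ends of the path at B3LYP/def2-SVP//B3LYP-D3(BJ)/def2-SVP in the gas phase. The remaining single point comes out as a reaction energy of 20.4 kcal/mol in electronic energy between the minima at the two ends of the path at M06-2X/def2-TZVP//B3LYP-D3(BJ)/def2-SVP in the gas phase.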